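`CO[C@:3]1(C(C)(C)C)[CH:1]=[CH:4][C:5]1=O`

How high is the barrier of this step, and how much does the number depend on the level of theory?

Good question; let us begin with the drawing. The ring has four atoms: C3, C1, C4 and C5. C3 carries two groups, a methoxy group and a tert-butyl group, and it is bonded directly to the carbonyl carbon C5. C5 holds the carbonyl oxygen. The other two ring atoms, C1 and C4, each carry one hydrogen and share the ring double bond, with C1 next to C3 and C4 next to C5. Here is the step:

`CO[C@:3]1(C(C)(C)C)[CH:1]=[CH:4][C:5]1=O>>CO/[C:3](C(C)(C)C)=[CH:1]\[CH:4]=[C:5]=O`

The step drawn here, read from left to right, is an electrocyclic ring opening of a cyclobutenone to a vinylketene.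

Read the two sides atom by atom. C5-C3 breaks, and the ring opens. C1-C3 rises to a double bond, C5-C4 rises to a double bond, and C4-C1 drops to a single bond. The methoxy and tert-butyl groups stay on C3.

The saddle point and the minima on both sides were optimised at B3LYP-D3(BJ)/def2-SVP, and every other level here is a single point on those structures. That leaves several questions open. How high is the barrier at the level of the geometry? What do the other levels give for it? Where does the product lie relative to the reactant at each level? And how far does each level stand from the geometry's own?

The setting, unless another is named: electronic energy, B3LYP-D3(BJ)/def2-SVP, the gas phase, with a barrier measured from the reactant at its lowest located minimum.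

Start with the level of the geometry itself, which has a 31.9 kcal/mol barrier at B3LYP-D3(BJ)/def2-SVP in the gas phase, in electronic energy, above the reactant at its lowest located minimum. Next comes a level with the basis set of the geometry's own level, and it has a 34.3 kcal/mol barrier at PBE0-D3(BJ)/def2-SVP//B3LYP-D3(BJ)/def2-SVP in the gas phase, in electronic energy, above the reactant at its lowest located minimum. Two levels then share a second basis set. One of them arrives at a 35.1 kcal/mol barrier at M06-2X/def2-TZVP//B3LYP-D3(BJ)/def2-SVP in the gas phase, in electronic energy, above the reactant at its lowest located minimum. The other comes to a 36.4 kcal/mol barrier at ωB97M-V/def2-TZVP//B3LYP-D3(BJ)/def2-SVP in the gas phase, in electronic energy, above the reactant at its lowest located minimum. The last level has a basis set of its own, and it yields a 36.6 kcal/mol barrier at ωB97X-D/6-311+G(d,p)//B3LYP-D3(BJ)/def2-SVP in the gas phase, in electronic energy, above the reactant at its lowest located minimum.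

Now the other end of the path, with the levels in the same order. The level of the geometry has a -6.2 kcal/mol reaction energy at B3LYP-D3(BJ)/def2-SVP in the gas phase, in electronic energy, between the reactant and the product, each at its lowest located minimum. Next stands a -1.6 kcal/mol reaction energy at PBE0-D3(BJ)/def2-SVP//B3LYP-D3(BJ)/def2-SVP in the gas phase, in electronic energy, between the reactant and the product, each at its lowest located minimum. The two levels that share a basis set give a -5.0 kcal/mol reaction energy at M06-2X/def2-TZVP//B3LYP-D3(BJ)/def2-SVP in the gas phase, in electronic energy, between the reactant and the product, each at its lowest located minimum and a -2.2 kcal/mol reaction energy at ωB97M-V/def2-TZVP//B3LYP-D3(BJ)/def2-SVP in the gas phase, in electronic energy, between the reactant and the product, each at its lowest located minimum. The last level gives a -1.8 kcal/mol reaction energy at ωB97X-D/6-311+G(d,p)//B3LYP-D3(BJ)/def2-SVP in the gas phase, in electronic energy, between the reactant and the product, each at its lowest located minimum.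

That leaves the distance of each barrier from the one at the geometry's own level. For the level that keeps the basis set, set against B3LYP-D3(BJ)/def2-SVP, PBE0-D3(BJ)/def2-SVP//B3LYP-D3(BJ)/def2-SVP raises the barrier, counted from the reactant at its lowest located minimum, by 2.4 kcal/mol; both barriers are in electronic energy in the gas phase. Of the two that share a second basis set, take the first: set against B3LYP-D3(BJ)/def2-SVP, M06-2X/def2-TZVP//B3LYP-D3(BJ)/def2-SVP raises the barrier, counted from the reactant at its lowest located minimum, by 3.2 kcal/mol; both barriers are in electronic energy in the gas phase. For its partner, set against B3LYP-D3(BJ)/def2-SVP, ωB97M-V/def2-TZVP//B3LYP-D3(BJ)/def2-SVP raises the barrier, counted from the reactant at its lowest located minimum, by 4.5 kcal/mol; both barriers are in electronic energy in the gas phase. Finally, set against B3LYP-D3(BJ)/def2-SVP, ωB97X-D/6-311+G(d,p)//B3LYP-D3(BJ)/def2-SVP raises the barrier, counted from the reactant at its lowest located minimum, by 4.7 kcal/mol; both barriers are in electronic energy in the gas phase.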